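As drawn in `C[C@H:3]1[C:8](=O)[CH:2]=[C:6]1C(F)F>>C/[CH:3]=[C:6](\C(F)F)[CH:2]=[C:8]=O`, a methyl group and a hydrogen sit on C3, a difluoromethyl group sits on C6, and the carbonyl carbon C8 stands next to C3. The reactant is a four-membered ring ketone with one ring double bond; the product is an open chain that ends in a ketene unit. The step drawn here, read from left to right, is an electrocyclic ring opening of a cyclobutenone to a vinylketene. The C8-C3 bond breaks, and this opens the ring. C6-C3 rises to a double bond, C2-C6 drops to a single bond, and C8-C2 rises to a double bond. No new pair of atoms is joined: each bond of the chain links atoms already bonded in the ring. C3 is drawn as a stereocentre in the reactant; in the product it is an alkene carbon, and the C3-C6 double bond has a drawn geometry. C8 carries two double bonds in the product, one to C2 and one to oxygen. The energies are electronic, in the gas phase; reaction energies are differences between the reactant and the product, each at its lowest located minimum; one set of geometries, optimised at B3LYP-D3(BJ)/def2-SVP, serves both levels. This step's reaction energy is -5.3 kcal/mol at B3LYP-D3(BJ)/def2-SVP and -2.6 kcal/mol at ωB97M-V/def2-TZVP: a shift of +2.7 kcal/mol. In this class, with 919 steps counted, shifts run from +1.2 kcal/mol to +4.1 kcal/mol in eight cases of ten, with a median of +2.6 kcal/mol; this step, one of those counted, lies inside that span. On a further step of the class, the estimate of the reaction energy at ωB97M-V/def2-TZVP is the value at B3LYP-D3(BJ)/def2-SVP plus 2.6 kcal/mol, allowing 1.5 kcal/mol, that span's farthest reach from its median; the margin tells how well the one level can stand in for the other in this class, not how accurate either is. On this step: -5.3 kcal/mol plus 2.6 kcal/mol gives -2.7 kcal/mol, where ωB97M-V/def2-TZVP gives -2.6 kcal/mol; the two values lie 0.1 kcal/mol apart, inside the margin.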